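As drawn in `C[C:3]#[N+:4][CH-:7][C:1](C(F)F)=[CH2:6]>>C[C:3]1=[N:4][CH:7]=[C:1](C(F)F)[CH2:6]1`, a methyl group sits on C3 and a difluoromethyl group on C1; C7 carries one hydrogen and C6 two. The reactant is an open chain that runs from C3 through N4, C7 and C1 to C6. It has a triple bond between C3 and N4, a double bond between C1 and C6, a formal positive charge on N4 and a formal negative charge on C7. The drawing shows a single step in which the two ends of the chain join: C3-C6 forms as a new single bond. In the same step C3-N4 drops to a double bond, C1-C6 drops to a single bond and C7-C1 rises to a double bond. The product is a neutral molecule with a five-membered ring. In it C6 is a ring methylene carbon bonded to C1 and C3, and the formal charges of N4 and C7 are gone.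

The numbers of 53 reactions of our own computing, each, as drawn, a 1,5-electrocyclisation of a C-vinyl nitrile ylide, stand together on a card (a summary in numbers, counted over reactions of one class) of this reaction's class; without exception they start from a nitrile ylide with a prop-1-en-2-yl group on the carbanion carbon and a carbon group on the nitrile carbon, a C-vinyl nitrile ylide with methyl on the nitrile carbon and a group on the inner carbon of the vinyl group or a C-vinyl nitrile ylide with a para-substituted phenyl ring on the nitrile carbon. At ωB97M-V/def2-TZVP//B3LYP-D3(BJ)/def2-SVP in the gas phase, all energies are electronic; a barrier counts from the minimum at the reactant end of the path. With 9.9 kcal/mol as their median, eight of ten of the card's barriers fall between 9.1 kcal/mol and 10.8 kcal/mol. For a member left out, the estimate by the others' median lies 0.6 kcal/mol from its calculated barrier on the mean; it comes within two kcal/mol for 100% of the members. Made without this reaction, the estimate is 9.9 kcal/mol. The barrier that the calculation finds for this reaction is 10.8 kcal/mol. This barrier lies at the upper edge of the span in which eight of ten of the card's barriers lie, within 0.1 kcal/mol of that end. The estimate missed by 0.9 kcal/mol, too low; that is larger than the card's mean error of 0.6 kcal/mol. At the saddle point, C3-C6: between 2.43 Å and 2.46 Å in eight of ten of the card's reactions, 2.45 Å by the card's estimate, 2.44 Å in the calculation.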